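The drawing comes first: `CCc1cccc([C:5]#[N+:7][S-:3])c1.Br[C:8]#[CH:2]>>CCc1cccc(-[c:5]2[n:7][s:3][cH:2][c:8]2Br)c1`. C5 carries the benzene ring with its ethyl group, and it is drawn with a triple bond to N7. S3 is bonded to N7, with a formal plus on N7 and a formal minus on S3. On the alkyne, C8 carries the bromine and C2 carries a hydrogen. The two bonds that form are C5-C8 and S3-C2, which places the bromine on the ring carbon beside C5. The product holds a five-membered ring of three carbons, one nitrogen and one sulfur.

As drawn, from left to right, this step is a 1,3-dipolar cycloaddition of a nitrile sulfide to an alkyne.

What does it cost to reach the saddle point on this path? Is there one number for that climb, or several, depending on the kind of energy quoted? And where does the step end up?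

The terms come first: barriers are counted from the separated molecules; unless something else is named they are given in electronic energy, in the gas phase, at ωB97M-V/def2-TZVP//B3LYP-D3(BJ)/def2-SVP. The starting figure for this saddle point is an 11.0 kcal/mol barrier in electronic energy above the separated molecules at ωB97M-V/def2-TZVP//B3LYP-D3(BJ)/def2-SVP in the gas phase. Each figure from here on belongs to one and the same saddle point, and each is correct for what it counts.

Vibrations enter at the next rung of the ladder, with an 11.3 kcal/mol barrier in electronic energy with zero-point energy above the separated molecules at ωB97M-V/def2-TZVP//B3LYP-D3(BJ)/def2-SVP in the gas phase. The rung above it is enthalpy, and here going from electronic energy to enthalpy at B3LYP-D3(BJ)/def2-SVP in the gas phase moves the barrier, counted from the separated molecules, by 0.0 kcal/mol, which counts as about the same.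

Free energy comes now, and its first version is a 22.1 kcal/mol barrier in free energy (harmonic, 1 atm) above the separated molecules at ωB97M-V/def2-TZVP//B3LYP-D3(BJ)/def2-SVP in the gas phase. Seen as a shift, going from electronic energy to free energy (harmonic, 1 atm) at B3LYP-D3(BJ)/def2-SVP in the gas phase raises the barrier, counted from the separated molecules, by 11.1 kcal/mol.

The soft vibrations can be handled another way. The treatment of low modes after Grimme gives each vibration an entropy between that of a harmonic oscillator and that of a free rotor, closer to the rotor the softer the vibration, while zero-point energy and enthalpy stay harmonic. That treatment yields a 23.1 kcal/mol barrier in free energy (low modes after Grimme, 1 atm) above the separated molecules at ωB97M-V/def2-TZVP//B3LYP-D3(BJ)/def2-SVP in the gas phase.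

The last choice on the ladder is the standard state. Switching it in the harmonic treatment gives a 20.2 kcal/mol barrier in free energy (harmonic, 1 M) above the separated molecules at ωB97M-V/def2-TZVP//B3LYP-D3(BJ)/def2-SVP in the gas phase. The same switch in the Grimme treatment gives a 21.2 kcal/mol barrier in free energy (low modes after Grimme, 1 M) above the separated molecules at ωB97M-V/def2-TZVP//B3LYP-D3(BJ)/def2-SVP in the gas phase.

That leaves the far end of the path, the ring itself. The step shows a reaction energy of -75.0 kcal/mol in electronic energy between the minima at the two ends of the path at B3LYP-D3(BJ)/def2-SVP in the gas phase. It has a reaction energy of -83.3 kcal/mol in electronic energy between the minima at the two ends of the path at ωB97M-V/def2-TZVP//B3LYP-D3(BJ)/def2-SVP in the gas phase.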